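The step as drawn is `C[C:5]1=[CH:6][C:8](=O)[C@@:9]1(C)C(F)F>>C/[C:5]([CH:6]=[C:8]=O)=[C:9](/C)C(F)F`. The forecaster thought first of the carbonyl carbon C8: it should turn into the central carbon of a ketene. As drawn, from left to right, this step is an electrocyclic ring opening of a cyclobutenone to a vinylketene. The reactant contains a four-membered ring that carries a carbonyl group, and the product is an open chain. The ring atoms are C5, C6, C8 and C9. C5 bears a methyl group and is double-bonded to C6, which bears one hydrogen. C8 bears the oxygen and sits between C6 and C9. C9 bears a methyl group and a difluoromethyl group and closes the ring through its bond to C5. On the way to the product, C8-C9 breaks, C6-C5 drops to a single bond, C8-C6 rises to a double bond and C5-C9 rises to a double bond. In the chain, C8 is joined only to C6 and to the oxygen, and C9 still bears its two groups.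

The forecaster reasoned that the carbon-oxygen double bond already in place should make this opening easier than that of a ring with no carbonyl group. It reasoned that the two groups on C9 would press against the methyl group on C5 and against the carbonyl group. Opening was thought to release that pressure and so to bring the barrier somewhat below that of the unsubstituted ring. For the transition state the forecaster expected C8-C9 stretched well past a single bond, with the ring partly twisted. Loss of that bond and growth of the ketene should be about equally advanced, so the transition state should lie in the middle of the path and near neither end.

How high is the climb, and what shape does the path take? The level is ωB97M-V/def2-TZVP//B3LYP-D3(BJ)/def2-SVP in the gas phase and the energies are given in electronic energy, unless something else is named; a barrier is counted from the minimum at the reactant end of the path. In the calculation, the path has a single stage. The saddle point has a single imaginary frequency of 430i cm-1. For the climb itself the result is a 32.5 kcal/mol barrier in electronic energy above the minimum at the reactant end of the path at ωB97M-V/def2-TZVP//B3LYP-D3(BJ)/def2-SVP in the gas phase. On the height, the blind forecast of 27.0 kcal/mol for the barrier in electronic energy above the minimum at the reactant end of the path at ωB97M-V/def2-TZVP//B3LYP-D3(BJ)/def2-SVP in the gas phase came out 5.5 kcal/mol too low. For the full step, the calculation adds a 6.1 kcal/mol reaction energy in electronic energy between the minima at the two ends of the path at ωB97M-V/def2-TZVP//B3LYP-D3(BJ)/def2-SVP in the gas phase.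

How far has the ring opened at the saddle point? The charges are IAO charges and the bond orders are of Wiberg's kind, in the IAO basis, at B3LYP-D3(BJ)/def2-SVP. The optimised structures have C8-C9 at 1.58 Å at the reactant end of the path and C8-C9 at 2.17 Å at the transition state. For this distance, the forecast of 2.12 Å for C8-C9 came out 0.05 Å too short, which counts as a hit. What do the two ends of the breaking bond carry? The computed charges are a charge of 0.37 e on C8 at the reactant end of the path and a charge of 0.41 e on C8 at the transition state. The other end has a charge of -0.05 e on C9 at the reactant end of the path and a charge of -0.13 e on C9 at the transition state. At the saddle point the computed structure has a C8-C9 bond order of 0.36. The remaining three bonds show a C8-C6 bond order of 1.37, a C5-C9 bond order of 1.29 and a C6-C5 bond order of 1.37. C8-C9 has covered 63% of the way to its product bond order. On the position of the saddle point along the path, the blind forecast that the transition state would be central does not hold: the transition state is late.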